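`C=C[N:1]=[N+:3]=[N-:2].COC(=O)O[CH:5]=[C:7](C)C`

Five atoms make up the ring in which the bonds change: N1, N3 and N2 of the azide `C=C[N:1]=[N+:3]=[N-:2]`, and C5 and C7 of the alkene `COC(=O)O[CH:5]=[C:7](C)C`. In the azide the chain runs from N1, which carries the vinyl group, through N3 to the terminal N2. In the alkene, C7 carries two methyl groups, and C5 carries one hydrogen and the group that is varied here. The step as drawn is `C=C[N:1]=[N+:3]=[N-:2].COC(=O)O[CH:5]=[C:7](C)C>>C=C[N:1]1[N:3]=[N:2][C@H:5](OC(=O)OC)[C:7]1(C)C`. N1-C7 forms and N2-C5 forms, while N1-N3 and C7-C5 each drop to a single bond in the closed ring of the product.

The second member is `C=C[N:1]=[N+:3]=[N-:2].C[C:7](C)=[CH:5]C1OCCO1>>C=C[N:1]1[N:3]=[N:2][C@H:5](C2OCCO2)[C:7]1(C)C`. There, a 1,3-dioxolan-2-yl group takes the place of the methoxycarbonyloxy group on C5. The methoxycarbonyloxy group is bound to C5 through oxygen, the 1,3-dioxolan-2-yl group through the ring carbon between its two oxygens. C5 gains a bond in the step, and the change therefore sits directly on a reacting atom. Nothing else differs between the two reactions. What does this one exchange do to the barrier? Does the new bond at C5 respond at the transition state, and does the new bond at C7? Where does each step end?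

The setting, unless another is named: electronic energy, ωB97M-V/def2-TZVP//B3LYP-D3(BJ)/def2-SVP, the gas phase, with a barrier measured from the separated molecules. In the calculation, going from the methoxycarbonyloxy member to the 1,3-dioxolan-2-yl member lowers the barrier in electronic energy above the separated molecules at ωB97M-V/def2-TZVP//B3LYP-D3(BJ)/def2-SVP in the gas phase by 4.1 kcal/mol, from 22.4 kcal/mol to 18.3 kcal/mol.

The group stands on C5. The bond to ask about next is N2-C5. In the optimised structures, N2-C5 at the transition state of the methoxycarbonyloxy member, 2.10 Å, is shorter than that bond at the transition state of the 1,3-dioxolan-2-yl member, 2.14 Å. By bond order is meant the Wiberg bond order in the IAO basis, at B3LYP-D3(BJ)/def2-SVP. For the bond at C7 and for the progress of both new bonds, the two members are about the same in the N1-C7 distance, the share of its change in bond order that N1-C7 has made and the share of its change in bond order that N2-C5 has made, all at the transition state. Within each member, the two distances stand side by side: N1-C7 at the transition state of the methoxycarbonyloxy member, 2.20 Å, is longer than N2-C5, 2.10 Å, and N2-C5 at the transition state of the 1,3-dioxolan-2-yl member, 2.14 Å, is shorter than N1-C7, 2.22 Å. As for the position of the saddle point along the path, the transition state is early in both members.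

The ring is closed at the end of both reactions, and the energy of that end point is the next question. For the whole step, the reaction energy in electronic energy between the separate, relaxed molecules of the two sides at ωB97M-V/def2-TZVP//B3LYP-D3(BJ)/def2-SVP in the gas phase for the methoxycarbonyloxy member, -31.2 kcal/mol, is higher than that for the 1,3-dioxolan-2-yl member, -34.0 kcal/mol.

How does the barrier look at the level used for the geometries? Here, the barrier in electronic energy above the separated molecules at B3LYP-D3(BJ)/def2-SVP in the gas phase for the methoxycarbonyloxy member, 15.7 kcal/mol, is higher than that for the 1,3-dioxolan-2-yl member, 11.4 kcal/mol.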